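What can be said about the barrier of a ring closure before anything is computed for the molecule itself? The starting point is the drawing. The reactant `[H]/N=[C:1](\[C:8](C)=[CH2:6])[NH:2]C` is an open chain: C1 carries an imine nitrogen, the nitrogen N2 with its methyl group and hydrogen, and the carbon C8. C8 bears a methyl group and is drawn with a double bond to the terminal methylene carbon C6. The product `[H]/N=[C:1]1\[C-:8](C)[CH2:6][N@@H+:2]1C` is a ring of four atoms made of C1, C8, C6 and N2. One new bond is needed for this: N2-C6 forms. In the same step C8-C6 drops to a single bond. As drawn, N2 in the product bears a positive formal charge and C8 a negative formal charge, so the product separates charge within one molecule. The reacting atoms N2, C6, C8 and C1 make up a ring of four atoms at the transition state. How high is a barrier for such a change, and what is there to lean on? Related reactions, computed earlier, supply a set of barriers against which the case can be placed.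

The members of the class share this much: N2-C6 forms, and C8-C6 and C1-C8 and N2-C1 change their bond order, from one reactant molecule, in the RGD1 data set, computed anew at B3LYP-D3(BJ)/def2-SVP. Nothing else is shared by rule. The numbers of the class are counted over 33 of the reactions of this class from the RGD1 data set that we have computed anew, drawn by lot, each with a path of our own that joins its two ends.

An energy needs a convention, and for what comes next the level is ωB97M-V/def2-TZVP//B3LYP-D3(BJ)/def2-SVP in the gas phase and the energies are given in electronic energy, unless something else is named; a barrier is counted from the minimum at the reactant end of the path. The anchor is a median barrier of the class of 62.9 kcal/mol in electronic energy above the minimum at the reactant end of the path. How wide is the spread around it? At one end stands a 10th-percentile barrier of the class of 50.2 kcal/mol. At the other end stands a 90th-percentile barrier of the class of 87.7 kcal/mol. The median is a number of the set and is not this reaction's barrier. What is it worth as a forecast? Tested on its own set, the card shows a mean absolute error of 12.5 kcal/mol for the card's own estimate of the barrier in electronic energy (the median of the other members), each member left out in turn. In the same test, for 9% of the members the left-out estimate lies within two kcal/mol of the calculated barrier. Applied to the present molecule, the class card's estimate of 64.0 kcal/mol for the barrier in electronic energy above the minimum at the reactant end of the path at ωB97M-V/def2-TZVP//B3LYP-D3(BJ)/def2-SVP in the gas phase, made without this reaction, came out 2.3 kcal/mol too high.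

Now the case itself. The path through the saddle point of this reaction has a barrier of 61.7 kcal/mol in electronic energy above the minimum at the reactant end of the path at ωB97M-V/def2-TZVP//B3LYP-D3(BJ)/def2-SVP in the gas phase. What becomes of the energy once the ring is closed? The charge-separated product lies at a reaction energy of 44.2 kcal/mol in electronic energy between the minima at the two ends of the path at ωB97M-V/def2-TZVP//B3LYP-D3(BJ)/def2-SVP in the gas phase. As for the position of the saddle point on the path, the transition state is late.

How close have N2 and C6 come at the top of the path? The set of related saddle points shows a median N2-C6 length of 1.84 Å at the transition states of the class and a 10th-percentile N2-C6 length of 1.74 Å. For the present molecule, the class card's estimate of 1.84 Å for N2-C6 at the transition state, made without this reaction, came out 0.05 Å too short. The optimised saddle point of this reaction has N2-C6 measuring 1.89 Å at the transition state.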